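What does this step do, `[H]/N=[N:7]/[CH2:5][CH:8](O)[O:2]C>>O[CH:8]=[CH2:5].[H]/N=[N:7]/[O:2]C`, and how high is its barrier?

Look first at what is drawn. C8 carries a hydroxyl group and the methoxy oxygen O2. C8 is also joined to the methylene carbon C5, and C5 is bonded to N7. N7 is one end of a nitrogen-nitrogen double bond, and the other nitrogen bears a hydrogen. Compare the two sides: C8-O2 and C5-N7 break, O2-N7 forms, and C8-C5 rises to a double bond. So the methoxy group moves from C8 to N7, and the hydroxyl group stays on C8. The transition state has a ring of four atoms: O2, N7, C5 and C8.

What would one expect from these structures alone? The forecaster reasoned that a purely synchronous four-centre shift would be unfavourable. It expected polar character to ease the path. The forecaster reasoned that stretching C8-O2 would build a positive centre on C8 that the hydroxyl group could stabilise. It expected C8-O2 to change first, with C5-N7 and O2-N7 lagging. The forecaster concluded that the path should run in two stages through one saddle point: a loosening at C8, then the migration of the methoxy group with the scission of C5-N7. The forecaster expected a central transition state, since the leading bond should be stretched by then while the others would have only started. It thought a four-centre transfer of this kind would be costly in itself. It also reasoned that the hydroxyl group on C8, the enol product and the nitrogen leaving group would bring the barrier down.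

Now to the path, with one convention for what comes: energies are given in electronic energy at B3LYP-D3(BJ)/def2-SVP in the gas phase, unless something else is named, and a barrier is counted from the minimum at the reactant end of the path. Likewise, the bond orders are of Wiberg's kind, in the IAO basis.

Watch O2-N7, C5-N7 and C8-O2: 50% into the stretch of the path in which the bonds change, the electronic energy at B3LYP-D3(BJ)/def2-SVP in the gas phase stands at 85.7 kcal/mol above the minimum at the reactant end of the path; O2-N7 is 1.96 Å long (bond order 0.41), C5-N7 is 2.12 Å long (0.46), C8-O2 is 2.05 Å long (0.32).

Where does the transition state lie? The transition state lies at 53% of the stretch of the path in which the bonds change. On its character, the blind forecast that the transition state would be central holds: judged by how far the bond changes have come at the transition state, 59% on average (under 40% early, over 60% late), the transition state is central; the per cent of the stretch says where it lies on the way, which is another measure.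

How high is the saddle point? One figure is a 98.9 kcal/mol barrier in electronic energy above the minimum at the reactant end of the path at ωB97M-V/def2-TZVP//B3LYP-D3(BJ)/def2-SVP in the gas phase. Next comes an 86.2 kcal/mol barrier in electronic energy above the minimum at the reactant end of the path at B3LYP-D3(BJ)/def2-SVP in the gas phase. The blind forecast of 45.0 kcal/mol for the barrier in electronic energy above the minimum at the reactant end of the path at B3LYP-D3(BJ)/def2-SVP in the gas phase lies 41.2 kcal/mol under the calculated value.

Do the bonds change together or one after the other? C8-O2 reaches half of its change at 41% of the stretch of the path in which the bonds change, C5-N7 reaches half of its change at 48% of that stretch, and O2-N7 reaches half of its change at 57% of that stretch. At the transition state, O2-N7 is less advanced than C8-O2. As for the sequence, the blind forecast that C8-O2 would change before C5-N7 along the path has the numbers leaning in its favour: they put C8-O2 ahead, though not by enough on every measure for a firm call. The forecast that the path would run in two stages does not hold: the path has a single stage.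

Then look once again at O2-N7, C5-N7 and C8-O2: 99% into the stretch of the path in which the bonds change, the electronic energy at B3LYP-D3(BJ)/def2-SVP in the gas phase stands at 50.1 kcal/mol above the minimum at the reactant end of the path; O2-N7 is 1.47 Å long (bond order 0.94), C5-N7 is 2.54 Å long (0.03), C8-O2 is 2.48 Å long (0.01).

The point at 99% of that stretch is not the path's end: its energy stands 18.3 kcal/mol above the minimum at the product end of the path. The calculation gives a 31.8 kcal/mol reaction energy in electronic energy between the minima at the two ends of the path at B3LYP-D3(BJ)/def2-SVP in the gas phase.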